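Question: for the cycloaddition of `N#C[c:8]1[cH:2][cH:1]o[cH:4]1` with `[CH2:3]=[CH:9]/C(N)=[O+]/[B-](Cl)(Cl)Cl`, how high is the barrier, how long are the two forming bonds at the saddle point, and where on the path does that saddle point lie?

On seeing the structures, the forecaster thought of a ring-forming addition in which the five-membered oxygen ring offers its two carbons next to oxygen and the boron-bound acrylamide offers its carbon-carbon double bond. As drawn, C1-C3 forms and C4-C9 forms, and the product is a bicycle bridged by oxygen that keeps one double bond in the ring, between C2 and C8. The forecaster reasoned that the trichloroborane on the carbonyl oxygen would make the acrylamide a strong taker of electrons, and that its empty orbital would weigh most on the terminal methylene carbon. It reasoned that the cyano group would pull density out of the oxygen ring and leave it a reluctant giver. The forecaster argued that the ring carbon away from the cyano group would keep the greater share of the filled orbital. The bond from that carbon to the methylene end was therefore expected to run ahead, and the bond at the amide-bearing carbon was expected to stay clearly longer at the saddle point. For the height of the barrier, the forecaster judged that the activation by boron would outweigh the reluctance of the ring and keep the climb moderate. For the position, the forecaster concluded that the saddle point would lie in the middle of the path.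

Now to the calculation, beginning with names: partner A is `N#C[c:8]1[cH:2][cH:1]o[cH:4]1`, which bears C1, C2, C4 and C8, and partner B is `[CH2:3]=[CH:9]/C(N)=[O+]/[B-](Cl)(Cl)Cl`, which bears C3 and C9. The reacting atoms form a ring of six at the transition state, in the exo arrangement, and the path runs in one stage. The vibration that carries the system over the saddle point is a single imaginary frequency of 402i cm-1.

The geometry comes next. At the methylene end, the optimised saddle point has C1-C3 at 1.86 Å at the transition state. The forecast of 2.10 Å for C1-C3 was 0.24 Å too long. At the amide-bearing carbon it has C4-C9 at 2.47 Å. On this second distance, the forecast of 2.65 Å for C4-C9 was 0.18 Å too long.

The electron flow between the two molecules can be followed through the orbitals and the charges. Among the frontier orbitals, the gap from the HOMO of partner A to the LUMO of partner B at B3LYP-D3(BJ)/def2-SVP, 4.4 eV, is smaller than the gap from the HOMO of partner B to the LUMO of partner A at B3LYP-D3(BJ)/def2-SVP, 5.9 eV. One convention is needed here: by bond order is meant the Wiberg bond order in the IAO basis, by charge the IAO charge, at B3LYP-D3(BJ)/def2-SVP. In the computed charges, partner A has given up 0.25 e of charge at the transition state.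

For the energies a second convention applies: barriers are counted from the complex of the two partners; unless something else is named they are given in free energy (harmonic, 1 M), in the gas phase, at ωB97X-D/def2-TZVP//B3LYP-D3(BJ)/def2-SVP. Taking the two molecules apart at the saddle-point geometry, the 20.1 kcal/mol of electronic energy to distort partner A, the 16.4 kcal/mol of electronic energy to distort partner B and the electronic interaction energy of -27.1 kcal/mol between them add up to the barrier of 9.4 kcal/mol in electronic energy above the separated molecules at B3LYP-D3(BJ)/def2-SVP in the gas phase. From the complex, the climb comes out as a barrier of 31.2 kcal/mol in free energy (harmonic, 1 M) above the complex of the two partners at ωB97X-D/def2-TZVP//B3LYP-D3(BJ)/def2-SVP in the gas phase. The blind forecast of 18.0 kcal/mol for the barrier in free energy (harmonic, 1 M) above the complex of the two partners at ωB97X-D/def2-TZVP//B3LYP-D3(BJ)/def2-SVP in the gas phase was 13.2 kcal/mol too low.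

What remains is the place of the saddle point on the path, read from how far the bonds have come. In bond-order terms, C1-C3 stands at 63% of its change in bond order at the transition state, while C4-C9 stands at 28% of its change in bond order. Over both, the two forming bonds have made 45% of their change in bond order on average. As to position, the blind forecast that the transition state would be central holds: the transition state is central.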